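You ask which bonds change in this step, and the drawing answers that directly. `[Au+:1]<-1(<-[P:4](C(C)C)(C(C)C)C(C)C)<-[C:2](c2ccc(Nc3nc4c(cccc4)nc3C(OCC)=O)cc2[NH2:3])#[C:5]1C>>[Au:1](<-[P:4](C(C)C)(C(C)C)C(C)C)[C:2]1c2c([NH2+:3][C:5]=1C)cc(Nc1c(nc3ccccc3n1)C(OCC)=O)cc2`. As the drawing has it, C5-N3 forms while Au1-C5 breaks. The source of both energies and geometries is the neural network potential OrbMol v2.

Start with what sits on the metal. Au1 holds the alkyne C2-C5 side-on, and that alkyne carries a methyl group on C5 and an aryl ring on C2. What happens here is the attack of an ortho heteroatom on an aryl alkyne bound to gold. The heteroatom is N3, an amino nitrogen on the ring carbon ortho to C2. Para to C2, the same ring carries an amine bridge to a quinoxaline, and the quinoxaline bears an ethyl ester. At the start Au1 carries triisopropylphosphine. The system is a cation with one charge, taken without a counterion.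

Now read the end of the arrowless scheme as drawn: N3 and C5 belong to a new indole ring, N3 is an ammonium nitrogen, and the gold sits on C2 alone. The bridge, the quinoxaline and the ester stay bonded as they were, and they take no part in the change.

The drawing gives only the connections, and it leaves the path open. How far apart are N3 and C5 in the transition structure, and how much has the gold let go of C5 by then? C5-N3 is 2.32 Å in the transition structure and 1.52 Å in the second minimum. At the saddle point Au1-C5 reads 2.72 Å; it is 2.27 Å in the first minimum and 3.06 Å in the second minimum.

Next, how does the gold settle onto C2, and what happens to the alkyne along the way? Au1-C2 moves from 2.32 Å through 2.11 Å at the saddle point to 2.07 Å. In the first minimum the angle Au1-C2-C5 is 72°, at the saddle point 105°, in the second minimum 127°. In the first minimum C2-C5 is 1.23 Å, at the transition state 1.26 Å, in the second minimum 1.33 Å.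

Does the phosphine stay in place on the gold while all this happens? Au1-P4 measures 2.31 Å at the saddle, against 2.30 Å in the first minimum and 2.33 Å in the second minimum. The angle P4-Au1-C2 is 176° at the transition state and 179° in the second minimum.

That leaves the energies. OrbMol v2 was fitted to ωB97M-V/def2-TZVPD, and a small network taught at this level on like steps corrected the electronic energies. How tall is the barrier, and where does the end lie against the start? Numbers mean gas-phase electronic energy, measured from the starting minimum, where nothing else is named. The path crosses a saddle point 17.7 kcal/mol above the start in electronic energy. The barrier belongs to one starting conformer. The second minimum sits 2.5 kcal/mol below the first in electronic energy. The second minimum then faces a return barrier of 20.2 kcal/mol in electronic energy. The electronic energies hold no zero-point energy. At the same saddle point the step costs 18.0 kcal/mol as the free energy of activation at 298 K and one atmosphere (low modes after Grimme). Thermal terms were taken from the potential without the correction. In free energy at 298 K the end lies at 2.2 kcal/mol against the start. Just this one step of the cycle was calculated.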